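Groups first, read off the drawing: `C[C:7]#[N+:6][C-:1](c1c(F)c(F)c(F)c(F)c1F)[CH:2]=[CH2:4]>>C[C:7]1=[N:6][C:1](c2c(F)c(F)c(F)c(F)c2F)=[CH:2][CH2:4]1`. On the left, C1 carries the pentafluorophenyl group, with fluorine on all five free carbons of that ring, and C1 is also bonded to N6 and to the vinyl carbon C2. C7 carries a methyl group and is joined to N6 by a triple bond. C2 bears one hydrogen, and C4, the methylene end of the vinyl group, bears two. N6 has two neighbours, C7 and C1, and holds the formal plus charge; C1 holds the formal minus charge.

The step drawn here, read from left to right, is a 1,5-electrocyclisation of a C-vinyl nitrile ylide.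

The atoms to follow make an open chain of five: C7, N6, C1, C2, C4. Its two ends are C7, with the methyl group, and C4, with its two hydrogens, and in the reactant these two carbons have no bond between them. One bond forms in this step: C7-C4. Three bonds change their order as drawn. C7-N6 goes from a triple bond to a double bond. C1-C2 rises to a double bond. C2-C4 drops to a single bond. No bond is drawn as breaking outright, and no hydrogen moves from one atom to another.

New in `C[C:7]1=[N:6][C:1](c2c(F)c(F)c(F)c(F)c2F)=[CH:2][CH2:4]1` is a ring of five atoms, closed by C7-C4, with N6 as its one nitrogen and no formal charge anywhere. C7 bears the methyl group, C1 the pentafluorophenyl group, and C4 its two hydrogens.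

On geometries from B3LYP-D3(BJ)/def2-SVP throughout: electronic energies in the gas phase, with barriers from the reactant at its lowest located minimum. The barrier of this step: 12.3 kcal/mol at B3LYP/def2-SVP; 11.4 kcal/mol at B3LYP-D3(BJ)/def2-SVP; the move, -0.9 kcal/mol. Over 39 steps of the class, computed alike, that change has a median of -0.8 kcal/mol; its middle eight tenths run from -1.5 kcal/mol to -0.2 kcal/mol: this step lies inside that span. For a next step of this class computed alike: add the class's median to the barrier at B3LYP/def2-SVP and allow for 0.7 kcal/mol: in eight of ten or more of these steps the sum lay that near the barrier at B3LYP-D3(BJ)/def2-SVP. For this step too the sum came within the allowance: 11.5 kcal/mol, 0.1 kcal/mol from its barrier at B3LYP-D3(BJ)/def2-SVP; taken as it is, the barrier at B3LYP/def2-SVP misses that at B3LYP-D3(BJ)/def2-SVP by 0.9 kcal/mol; this step is one of the 39 steps counted.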